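I begin with the drawing: `[O-:4][c:6]1c(cc([C@H]2Oc3c(C(=O)C2)cccc3)cc1[N+]([O-])=O)OC.[Br:2][CH2:7]C=C>>[c:6]1([O:4][CH2:7]C=C)c(OC)cc([C@@H]2CC(=O)c3ccccc3O2)cc1[N+]([O-])=O.[Br-:2]`. I look at the substrate. O4 carries the negative charge and sits on the ring carbon C6. One ring neighbour of C6 bears a methoxy group, and the other bears a nitro group. Now the allyl bromide. C7 is a methylene carbon, with Br2 on one side and a carbon-carbon double bond on the other. I compare the two sides of the arrow. O4-C7 forms. C7-Br2 breaks.

The change drawn is an SN2 attack on an alkyl halide by an aryloxide.

I have one saddle point in mind, and I ask what its barrier is. How high is it? Does the number move when I change the kind of energy? Does it move when I change the place where the count begins? I need numbers now, and I fix their terms. Both energies and geometries were obtained with a neural network potential named OrbMol v2. For everything below, counting starts at the separated molecules, with gas-phase electronic energy, unless said otherwise.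

I take the bare case. The step has a barrier that comes to 3.9 kcal/mol above the separated molecules, in electronic energy. The path started from one starting conformer.

Next comes the kind of energy, and I go straight to free energy, with one term to define. In the treatment of low modes after Grimme, each vibration's entropy lies between that of a harmonic oscillator and that of a free rotor, the softer the vibration the closer to the rotor, while zero-point energy and enthalpy stay harmonic. I apply it: free energy (1 atm, 298 K, low modes after Grimme) instead of electronic energy raises the barrier from the isolated molecules by 14.2 kcal/mol. I write that result down as a barrier that comes to 18.1 kcal/mol above the isolated molecules, in free energy.

Now the second question. There are two partners here, so where else can the count begin? The electronic barrier is 13.3 kcal/mol higher from the two partners' complex than from the isolated molecules. I write this down for the same saddle point as a barrier that comes to 17.2 kcal/mol above the partners' complex, in electronic energy. I make one last switch of the kind of energy, and the step also has a barrier that comes to 17.4 kcal/mol above the complex of both partners, in free energy. The potential approximates ωB97M-V in def2-TZVPD.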